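Before any barrier is quoted, what do the drawn structures say? In `[C:8](=[NH:1])=[CH2:6]` the central carbon C8 carries two double bonds, one to the imine nitrogen N1, which bears a hydrogen, and one to the terminal methylene carbon C6. In `CC[C:2](=O)[NH:5]C` the carbonyl carbon C2 holds an ethyl group, the carbonyl oxygen and the amide nitrogen N5, and N5 itself carries a methyl group and a hydrogen. The product is `[H]/[N:1]=[C:8](/[CH2:6][C:2](=O)CC)[NH:5]C`.

Which bonds have to change to get there? C6-C2 forms and N5-C8 forms, while N5-C2 breaks. The propanoyl group ends up on C6 and the methylamino group on C8. C6-C8 drops to a single bond. N1 keeps its hydrogen and stays outside the ring of four reacting atoms, C6, C2, N5 and C8, at the saddle point.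

How high is this saddle point, and counted from where? A convention has to be fixed beforehand: unless something else is named, an energy here is an electronic energy at B3LYP-D3(BJ)/def2-SVP in the gas phase, and a barrier is counted from the separated molecules. The saddle point and the minima on both sides were optimised at B3LYP-D3(BJ)/def2-SVP, and there the step has a 33.8 kcal/mol barrier in electronic energy above the separated molecules at B3LYP-D3(BJ)/def2-SVP in the gas phase.

What does a barrier quoted at another level look like for the same step? The next level taken is a single point on those geometries, and it yields a 37.0 kcal/mol barrier in electronic energy above the separated molecules at M06-2X/def2-TZVP//B3LYP-D3(BJ)/def2-SVP in the gas phase. How far is that from the starting value? As for the shift, set against B3LYP-D3(BJ)/def2-SVP, M06-2X/def2-TZVP//B3LYP-D3(BJ)/def2-SVP raises the barrier, counted from the separated molecules, by 3.2 kcal/mol, both in electronic energy in the gas phase.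

And the remaining level? Here the step shows a 36.9 kcal/mol barrier in electronic energy above the separated molecules at ωB97M-V/def2-TZVP//B3LYP-D3(BJ)/def2-SVP in the gas phase. For the shift of this one, set against B3LYP-D3(BJ)/def2-SVP, ωB97M-V/def2-TZVP//B3LYP-D3(BJ)/def2-SVP raises the barrier, counted from the separated molecules, by 3.0 kcal/mol, both in electronic energy in the gas phase.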